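Question: for the step `C[C:3]12C[CH:6]1[C:5](=O)[NH:4]2>>C[C:3]1=[CH:6]C1.O=[C:5]=[NH:4]`, which bonds change, and what barrier does the step carry?

C6-C5 and C3-N4 have to be broken, while C3-C6 and N4-C5, already in place, have to gain double-bond character. Steps of two public data sets, computed anew, with the same pattern of forming, breaking and order-changing bonds between the same elements make up its class.

The reactant is a bicyclic amide with two rings that share the C3-C6 bond. One ring has three members: C3, C6 and an unlabelled methylene carbon. The other ring has four members: C3, C6, C5 and N4. C3 carries a methyl group and no hydrogen, and its four bonds go to the methyl carbon, the methylene carbon, C6 and N4. C6 carries one hydrogen and is bonded to C3, C5 and the methylene carbon. C5 is the carbonyl carbon, double-bonded to an unlabelled oxygen and single-bonded to C6 and N4. N4 carries one hydrogen and is bonded to C5 and C3. At the saddle point the reacting atoms form a ring of four atoms.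

One molecule of reactant gives two molecules of product. The new double bond between C3 and C6 makes methylcyclopropene, in which the three-membered ring remains, C3 bears the methyl group and C6 bears its one hydrogen. The new double bond between N4 and C5 makes isocyanic acid, in which N4 bears its hydrogen and C5 stands between the nitrogen and the oxygen with a double bond to each.

Electronic energies in the gas phase, barriers from the minimum at the reactant end of the path; both levels on geometries from B3LYP-D3(BJ)/def2-SVP. This step's barrier reads 57.9 kcal/mol at B3LYP/def2-SVP and 57.8 kcal/mol at B3LYP-D3(BJ)/def2-SVP, a move by -0.1 kcal/mol. The class's own record, 85 steps computed alike: a median move of -0.5 kcal/mol, eight of ten from -0.8 kcal/mol to +0.1 kcal/mol: this step lies inside that span. A small median move, -0.5 kcal/mol: what counts on a next step of this class computed alike is the allowance, 0.6 kcal/mol around the barrier at B3LYP/def2-SVP with the median added: it held in eight of ten or more of these steps. For this step too the sum came within the allowance: 57.4 kcal/mol, 0.4 kcal/mol from its barrier at B3LYP-D3(BJ)/def2-SVP; without the median added the miss is 0.1 kcal/mol; this step is one of the 85 steps counted.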